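In `C/[CH:7]=[N:8]\N.N[CH:6]=[O:4]>>C[CH:7]1[O:4][CH:6](N)[N:8]1N`, C7 bears a methyl group and a hydrogen, N8 bears an amino group, C6 bears an amino group and a hydrogen, and O4 is a bare carbonyl oxygen. What changes in this step is this: a carbon-nitrogen bond forms, a carbon-oxygen bond forms, a carbon-nitrogen double bond becomes a single bond and a carbon-oxygen double bond becomes a single bond; the class of this step holds steps that start from two molecules, taken from a public data set and computed anew, that share one pattern of such changes with it. The class takes in which changing bonds share an atom and leaves out all else in a structure; in size the members go up to 9 non-hydrogen atoms. The molecule `C/[CH:7]=[N:8]\N` is the hydrazone of acetaldehyde, with C7 as its imine carbon and N8 as the one of its two nitrogens that carries the double bond. The molecule `N[CH:6]=[O:4]` is formamide, in which C6 is the carbonyl carbon and O4 the carbonyl oxygen. N8-C6 forms as a new bond between the hydrazone nitrogen and the carbonyl carbon of formamide, and C7-O4 forms as a new bond between the carbonyl oxygen and the imine carbon. In the same step C7-N8 drops to a single bond and C6-O4 drops to a single bond. At the saddle point the reacting atoms form a ring of four atoms. What is new in the product `C[CH:7]1[O:4][CH:6](N)[N:8]1N` is a ring of four atoms in which O4 and N8 each bridge C6 and C7; C7 now bears the methyl group in that ring, and C6 the amino group. Geometries from B3LYP-D3(BJ)/def2-SVP; on them electronic energies in the gas phase, barriers from the separated molecules. From B3LYP-D3(BJ)/def2-SVP to ωB97M-V/def2-TZVP this step's barrier goes from 48.5 kcal/mol to 47.7 kcal/mol: by -0.8 kcal/mol. Its class, 88 steps computed alike, has a median of +1.0 kcal/mol for that change, with eight of ten from -0.4 kcal/mol to +2.4 kcal/mol: this step lies under the lower end of that span. The class moves by +1.0 kcal/mol in the median, by less than its allowance; on a single step the median may help or not; for a next step of this class computed alike, add the class's median to its barrier at B3LYP-D3(BJ)/def2-SVP and allow 1.4 kcal/mol either way for the barrier at ωB97M-V/def2-TZVP: the sum lay that near in eight of ten or more of the steps counted. With nothing added this step's barriers at B3LYP-D3(BJ)/def2-SVP and at ωB97M-V/def2-TZVP lie 0.8 kcal/mol apart; adding the median gives 49.5 kcal/mol and leaves 1.8 kcal/mol: outside the allowance; on this step the median added makes the miss larger, not smaller. This step belongs to the 88 steps counted.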